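Two bonds have to break in `C[C:1]1=[C:8](c2ccc(Br)cc2)[CH2:5][C:7](=O)[O:6][CH2:4]1>>C[C:1]([C:8](c1ccc(Br)cc1)=[CH2:5])=[CH2:4].O=[C:7]=[O:6]`, C5-C7 and C4-O6, and no bond forms between atoms that are apart in the reactant. What has to be made is bond order: C5-C8, C1-C4 and O6-C7 each rise to a double bond, and C8-C1 drops to a single bond. The reactant `C[C:1]1=[C:8](c2ccc(Br)cc2)[CH2:5][C:7](=O)[O:6][CH2:4]1` is a six-membered ring of five carbons and one oxygen. Starting at C1, which carries the methyl group, the ring runs through its double bond to C8, which carries the para-bromophenyl group, on to the methylene carbon C5, to the carbonyl carbon C7, to the ring oxygen O6, to the methylene carbon C4, and back to C1. C7, O6 and the carbonyl oxygen make up the ester group of this lactone. Cutting C5-C7 and C4-O6 takes these three atoms out of the ring as one unit, and that unit is carbon dioxide, `O=[C:7]=[O:6]`, with O6-C7 as one of its two double bonds. The remaining carbons form a chain, C4, C1, C8 and C5, which is the diene `[CH2:4]=[C:1](C)[C:8](=[CH2:5])c1ccc(Br)cc1`. The methyl group stays on C1 and the bromophenyl group stays on C8. Each methylene end loses its bond to the departing unit and gains a double bond to its inner neighbour. In arrows, the pair of C5-C7 moves into C5-C8, the pi pair of C8-C1 moves into C1-C4, and the pair of C4-O6 moves into O6-C7. What the drawing leaves open is the height of the barrier for this reorganisation.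

Each number in a solvent rests on single points at the gas-phase geometries, in electronic energy at B3LYP-D3(BJ)/def2-SVP, and is set against the gas phase; the barrier is counted from the minimum at the reactant end of the path; up to 0.5 kcal/mol counts as about the same. For this step the calculation finds a barrier of 37.6 kcal/mol in the gas phase. In the conductor-like model acetonitrile lowers the barrier by 2.3 kcal/mol and toluene lowers it by 1.1 kcal/mol. In SMD acetonitrile lowers the barrier by 1.3 kcal/mol and toluene lowers it by 0.2 kcal/mol: the second counts as about the same as in the gas phase. Between the conductor-like model and SMD the barrier differs most for acetonitrile: by 1.0 kcal/mol, SMD's being the higher. The charges are IAO charges. The labelled atoms are C1, C8, C5, C7, O6 and C4, the atoms of the ring as drawn, and at them C5-C7 and C4-O6 break, C5-C8, C1-C4 and O6-C7 gain double-bond character, and C8-C1 drops to a single bond. At the transition state the labelled atoms bear 0.29 e more charge, signs aside, than at the reactant end of the path. Take 100 steps computed alike whose labelled atoms bear over 0.10 e more charge, signs aside, at the transition state: acetonitrile in the conductor-like model lowers the barrier in 62 of them, leaves it about the same in 21 and raises it in 17; this step is among the 62 with the lower barrier; in SMD acetonitrile lowers this step's barrier.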